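Notes to self on what "the barrier" means for one cycloaddition, `Cl[c:8]1o[cH:3][cH:7][cH:5]1.C/[CH:9]=[CH:6]/C=O>>C[C@H:9]1[C@@H:3]2O[C@@:8](Cl)([CH:5]=[CH:7]2)[C@@H:6]1C=O`. Start with the drawing. The five-membered ring of `Cl[c:8]1[cH:5][cH:7][cH:3]o1` carries a chlorine on C8, and the ring oxygen joins C8 to C3. C3, C7 and C5 each bear a hydrogen. In `C/[CH:9]=[CH:6]/C=O` the methyl group is bonded to C9 and the formyl group to C6. C8-C6 forms and C3-C9 forms. C5-C7 rises to a double bond, and C6-C9 drops to a single bond. The reacting atoms make a ring of six at the saddle point, which is the exo one, with the formyl group s-cis to the C6-C9 double bond.

The forecaster reasoned that the formyl group should speed the addition. It reasoned that the methyl group on C9 and the chlorine on C8 would both work against that, so the barrier should lie above that of an aldehyde partner without the methyl group. For the reaction energy the forecaster argued that turning two pi bonds into two sigma bonds should release energy, but that the furan ring would give up its stabilization and that the bridged product should be costly to build.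

Convention before any number: what follows is electronic energy at ωB97M-V/def2-TZVP on geometries from B3LYP-D3(BJ)/def2-SVP in the gas phase wherever nothing else is named, with each barrier counted from the separated molecules. With that fixed, the saddle point stands at a barrier of 22.2 kcal/mol in electronic energy above the separated molecules at ωB97M-V/def2-TZVP//B3LYP-D3(BJ)/def2-SVP in the gas phase. On the height, the blind forecast of 22.0 kcal/mol for the barrier in electronic energy above the separated molecules at ωB97M-V/def2-TZVP//B3LYP-D3(BJ)/def2-SVP in the gas phase lies 0.2 kcal/mol under the calculated value and counts as a hit. The product side comes out with a -13.1 kcal/mol reaction energy in electronic energy between the separate, relaxed molecules of the two sides at ωB97M-V/def2-TZVP//B3LYP-D3(BJ)/def2-SVP in the gas phase. The blind forecast of -12.0 kcal/mol for the reaction energy in electronic energy between the separate, relaxed molecules of the two sides at ωB97M-V/def2-TZVP//B3LYP-D3(BJ)/def2-SVP in the gas phase lies 1.1 kcal/mol over the calculated value and counts as a hit.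

Now the kinds of energy, one at a time. Zero-point energy is the vibrational energy a molecule keeps even in its lowest state, counted over all its normal modes. Adding it leads to a barrier of 23.7 kcal/mol in electronic energy with zero-point energy above the separated molecules at ωB97M-V/def2-TZVP//B3LYP-D3(BJ)/def2-SVP in the gas phase. The enthalpy version is a barrier of 22.9 kcal/mol in enthalpy above the separated molecules at ωB97M-V/def2-TZVP//B3LYP-D3(BJ)/def2-SVP in the gas phase. Free energy is the step to watch: going from electronic energy to free energy (harmonic, 1 atm) at B3LYP-D3(BJ)/def2-SVP in the gas phase raises the barrier, counted from the separated molecules, by 14.9 kcal/mol. The plain harmonic figure is a barrier of 37.1 kcal/mol in free energy (harmonic, 1 atm) above the separated molecules at ωB97M-V/def2-TZVP//B3LYP-D3(BJ)/def2-SVP in the gas phase. Treating the low modes differently and changing the standard state leaves a barrier of 35.5 kcal/mol in free energy (low modes after Grimme, 1 M) above the separated molecules at ωB97M-V/def2-TZVP//B3LYP-D3(BJ)/def2-SVP in the gas phase.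

Then the starting point of the count. The two partners form a complex on the way in, and from it the same saddle point shows a barrier of 25.7 kcal/mol in electronic energy above the complex of the two partners at ωB97M-V/def2-TZVP//B3LYP-D3(BJ)/def2-SVP in the gas phase. The free-energy counterpart from that zero is a barrier of 28.6 kcal/mol in free energy (low modes after Grimme, 1 M) above the complex of the two partners at ωB97M-V/def2-TZVP//B3LYP-D3(BJ)/def2-SVP in the gas phase. At the geometry level, counted from the complex of the two partners the barrier in electronic energy at B3LYP-D3(BJ)/def2-SVP in the gas phase is 6.0 kcal/mol higher than counted from the separated molecules. The depth of the complex is no sharp number here: in a double-zeta basis close partners borrow each other's basis functions, and that lowers both the complex and the transition state by a few kcal/mol against the separated molecules.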